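The reactant `[CH2:3]=[CH:7]/[CH:1]=[CH:5]/COC[C:2](=[CH2:8])NC(=O)OC` is an open chain that carries a carbamate group on nitrogen, with a methoxy group at the carbonyl end of that carbamate. The nitrogen sits on C2, the inner carbon of a terminal alkene whose outer carbon is the methylene C8. C2 also bears a short chain of a methylene group, an ether oxygen and a second methylene group. This chain ends at C5, one end of the diene that runs C5, C1, C7, C3; the other end, C3, is a terminal methylene group. The reactant has no ring, and the drawn product `COC(=O)N[C@@:2]12[CH2:8][CH2:3][CH:7]=[CH:1][C@H:5]1COC2` has two. Two new bonds must form, C3-C8 and C5-C2. C1-C5, C3-C7 and C8-C2 each drop to a single bond, and C1-C7 rises to a double bond. The six-membered carbocycle that results is fused at C2 and C5 to a five-membered ring holding the oxygen. C2 ends up bonded to nitrogen, C8, C5 and the chain carbon, and so carries no hydrogen, whereas C5 keeps its hydrogen. The transition state of this path has the trans shape.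

The step drawn here, read from left to right, is an intramolecular Diels-Alder reaction.

From the structures one would expect the carbamate nitrogen to donate into the C8-C2 double bond, which would make C8 the nucleophilic end of the alkene. The forecaster reasoned that the terminal carbon C3 of the plain diene would be the natural partner for C8. C5-C2 was expected to trail, since it would join two substituted carbons and would also have to close the five-membered ring. The forecaster concluded that C3-C8 would change before C5-C2. The forecaster judged the electronic mismatch between the two reacting parts to be moderate. The forecaster thought that the tether would help by holding the ends together, while it reasoned that the trans approach and the quaternary centre forming at C2 would add to the cost. The forecaster inferred a barrier height from these terms. The forecaster pictured both bonds forming within one concerted event, and it judged that the transition state would lie midway between reactant and product.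

The path itself is now the subject, followed from the reactant end. Unless something else is named, an energy here is an electronic energy at B3LYP-D3(BJ)/def2-SVP in the gas phase, and a barrier is counted from the minimum at the reactant end of the path. The bond orders are of Wiberg's kind, in the IAO basis.

Where does the transition state lie on the path? The transition state comes at 43% of the stretch of the path in which the bonds change. The atoms to watch at this point are C3, C8, C5 and C2. At 43% of the stretch of the path in which the bonds change the electronic energy at B3LYP-D3(BJ)/def2-SVP in the gas phase is 20.4 kcal/mol above the minimum at the reactant end of the path, with C3-C8 at 2.10 Å (bond order 0.48), C5-C2 at 2.38 Å (0.26).

How high is the climb to this point? The calculation returns a barrier in electronic energy above the minimum at the reactant end of the path at B3LYP-D3(BJ)/def2-SVP in the gas phase that comes to 20.4 kcal/mol. Beside it stands a barrier in electronic energy above the minimum at the reactant end of the path at ωB97M-V/def2-TZVP//B3LYP-D3(BJ)/def2-SVP in the gas phase that comes to 24.8 kcal/mol. On the height of the climb, the blind forecast of 24.0 kcal/mol for the barrier in electronic energy above the minimum at the reactant end of the path at B3LYP-D3(BJ)/def2-SVP in the gas phase was 3.6 kcal/mol too high. The blind forecast that the transition state would be central does not hold: judged by how far the bond changes have come, the transition state is early.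

How do the two new bonds stand to each other along the stretch? C3-C8 is half changed at 44% of the stretch of the path in which the bonds change, and C5-C2 is half changed at 60% of that stretch. The blind forecast that C3-C8 would change before C5-C2 along the path has the numbers leaning in its favour: they put C3-C8 ahead, though not by enough on every measure for a firm call. As for the course of the path as a whole, the forecast that the path would run in one stage holds: the path runs in one stage.

The same four atoms are the ones to look at once more, close to the far edge of the stretch. At 98% of the stretch of the path in which the bonds change the electronic energy at B3LYP-D3(BJ)/def2-SVP in the gas phase is 14.8 kcal/mol below the minimum at the reactant end of the path, with C3-C8 at 1.58 Å (bond order 0.98), C5-C2 at 1.67 Å (0.88). The point at 98% of that stretch is not the path's end: its energy stands 13.8 kcal/mol above the minimum at the product end of the path. The calculation finds a -28.6 kcal/mol reaction energy in electronic energy between the minima at the two ends of the path at B3LYP-D3(BJ)/def2-SVP in the gas phase.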